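`c1ccc(O[C:4](/[CH:3]=[CH:6]\[CH:1]=[CH2:9])=[CH2:7])cc1>>c1ccc(O[C:4]2=[CH:3][CH:6]=[CH:1][CH2:9][CH2:7]2)cc1`

`Br[C:4](/[CH:3]=[CH:6]\[CH:1]=[CH2:9])=[CH2:7]>>Br[C:4]1=[CH:3][CH:6]=[CH:1][CH2:9][CH2:7]1`

Each of the two reactions drawn here, read from left to right, is a 6 pi electrocyclic ring closure.

The single change between the two structures is the group on C4: a phenyl ring bound through oxygen in the phenoxy member, a bromine atom in the bromo member. The rest of the drawing is shared. Each reactant is an open-chain conjugated triene, six carbons in a row from C7 through C4, C3, C6 and C1 to C9, with the middle double bond drawn cis and a methylene group at each end of the chain. The new bond joins those two ends: C9-C7 forms in both members. No sigma bond breaks. The three double bonds become two, shifted along the chain: C4-C7 drops to a single bond, C3-C4 rises to a double bond, C6-C3 drops to a single bond, C1-C6 rises to a double bond, and C9-C1 drops to a single bond. C4 gains no sigma bond and loses none. It is bonded directly to C7, so the changed group sits next to an atom of the new bond. Each product is a cyclohexadiene, a six-membered carbon ring with two double bonds in it. The group stays on C4, now a ring carbon.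

The kind of energy and the level stay the same throughout: electronic energy, at B3LYP-D3(BJ)/def2-SVP; gaps of 1.0 kcal/mol or less are left uncalled; both media are asked on one set of geometries, optimised in the gas phase; either member's barrier starts from the reactant at its lowest located minimum.

In the gas phase the barrier is 26.9 kcal/mol for the phenoxy member and 24.2 kcal/mol for the bromo member; the bromo member's is the lower by 2.7 kcal/mol.

In a conductor-like polarizable continuum model of toluene one finds a barrier of 26.8 kcal/mol for the phenoxy member and of 24.1 kcal/mol for the bromo member: the two lie 2.7 kcal/mol apart, and the bromo member has the lower barrier.

From the gas phase to the conductor-like model of toluene the phenoxy member's barrier moves by -0.1 kcal/mol and the bromo member's by -0.1 kcal/mol; the gap, the bromo member's barrier less the phenoxy member's, stays at -2.7 kcal/mol: no move, to the tenth.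

Among 108 counted pairs that 88 reactions of the class form, a gap moves by 0.1 kcal/mol in the median where a barrier moves by 0.1 kcal/mol (sizes alone), and by 0.3 kcal/mol or less in eight pairs of ten; counted over the 74 pairs whose gap is called in the gas phase: the same order in the conductor-like model of toluene in 70, the other order in none, too close to call in 4; this pair is one of those counted.

If a further pair of this class is in question, the gap in the gas phase stands for the gap in the conductor-like model of toluene, give or take 0.3 kcal/mol in eight cases of ten; a barrier by itself moves by 0.1 kcal/mol in the median, no further than a gap (0.1 kcal/mol); these numbers leave aside how near the continuum model comes to the truth.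

The gap of this pair moves by 0.0 kcal/mol, which lies within the 0.3 kcal/mol of eight in ten; the order of the two holds, with the bromo member the lower in the gas phase as in the conductor-like model of toluene.

How often such an estimate holds was counted on some computed cases of the class; for further cases it may hold less often.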